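Read as drawn, `F/[CH:8]=[CH:7]/[CH:5]=[CH2:1].CC(=O)OC[CH:9]=[O:6]>>CC(=O)OC[C@H:9]1[CH2:1][CH:5]=[CH:7][C@H:8](F)[O:6]1` places a fluorine on C8, one end of the diene, and that carbon forms the new bond to O6 of the aldehyde. The other diene end, C1, is a plain methylene that bonds to C9, and C9 carries the acetoxymethyl arm. The comparison is `[CH2:1]=[CH:5][CH:7]=[CH2:8].CC(=O)OC[CH:9]=[O:6]>>CC(=O)OC[C@H:9]1[CH2:1][CH:5]=[CH:7][CH2:8][O:6]1`, where C8 bears hydrogen in place of the fluorine. Both members share the aldehyde `CC(=O)OCC=O`. The varied group therefore stands directly on a reacting atom, and nothing else differs between the two.

In each member two bonds form, C1-C9 and C8-O6, and a six-membered ring with one oxygen closes. As drawn, C5-C7 rises to a double bond, while C1-C5, C7-C8 and C9-O6 each drop to a single bond.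

From the structures one would expect two opposing effects of the fluorine. The forecaster reasoned that its inductive pull alone would make the diene a poorer donor and raise the barrier. The forecaster reasoned that positive character should collect on C8 in an asynchronous transition state, with the fluorine lone pairs stabilising it. The forecaster expected this donation to outweigh the inductive pull and give the fluoro member the lower barrier. It judged that the two effects would partly cancel and that the difference should be small.

For the energies that follow, unless something else is named, barriers are counted from the separated molecules and given in electronic energy, in the gas phase, at ωB97M-V/def2-TZVP//B3LYP-D3(BJ)/def2-SVP. On the direction of the effect: the blind forecast that the fluoro member would have the lower barrier holds: the barrier in electronic energy above the separated molecules at ωB97M-V/def2-TZVP//B3LYP-D3(BJ)/def2-SVP in the gas phase for the fluoro member, 21.0 kcal/mol, is lower than that for the hydrogen member, 25.9 kcal/mol. The blind forecast of 1.5 kcal/mol for the gap by which the fluoro member would lie below the other, both barriers taken in electronic energy above the separated molecules at ωB97M-V/def2-TZVP//B3LYP-D3(BJ)/def2-SVP in the gas phase, came out 3.4 kcal/mol too small. In the calculation, the barrier in electronic energy above the separated molecules at ωB97M-V/def2-TZVP//B3LYP-D3(BJ)/def2-SVP in the gas phase of the fluoro member lies 4.9 kcal/mol below that of the hydrogen member.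

The two transition states come next, and both carry the exo arrangement of the acetoxymethyl arm. For what is compared there, the bond orders are of Wiberg's kind, in the IAO basis and the charges are IAO charges, at B3LYP-D3(BJ)/def2-SVP. The bond to ask about is the one that forms at the substituted carbon. The share of its change in bond order that C8-O6 has made at the transition state of the fluoro member, 29%, is smaller than that at the transition state of the hydrogen member, 36%. Within the fluoro member, at the transition state of the fluoro member, C1-C9 is further along than C8-O6.

The atoms of that bond are the next place to look. At the substituted carbon, the charge on C8 at the transition state of the hydrogen member, -0.12 e, is more negative than that at the transition state of the fluoro member, 0.29 e. The oxygen at the other end of the bond carries -0.44 e on O6 at the transition state of the hydrogen member and -0.46 e on O6 at the transition state of the fluoro member.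

The remaining forming bond lies at the unsubstituted end of the diene. There, the two members are about the same in the share of its change in bond order that C1-C9 has made, the charge on C1 and the charge on C9, all at the transition state.

The step ends in `CC(=O)OC[C@H]1CC=C[C@H](F)O1` for the fluoro member and in `CC(=O)OC[C@H]1CC=CCO1` for the hydrogen member. For these two ends of the path, the reaction energy in electronic energy between the separate, relaxed molecules of the two sides at ωB97M-V/def2-TZVP//B3LYP-D3(BJ)/def2-SVP in the gas phase for the hydrogen member, -27.8 kcal/mol, is higher than that for the fluoro member, -37.4 kcal/mol.

The barriers can also be read at the geometry's own level, where the barrier in electronic energy above the separated molecules at B3LYP-D3(BJ)/def2-SVP in the gas phase for the fluoro member, 14.2 kcal/mol, is lower than that for the hydrogen member, 19.9 kcal/mol.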